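How high is the barrier for this ring to lose sulfur dioxide, given that I keep seeing several numbers for one transition state?

Good question; start with the drawing: `COC[C@@H:7]1[CH:3]=[CH:9][CH2:5][O:1][S@:2]1=O>>COC/[CH:7]=[CH:3]/[CH:9]=[CH2:5].O=[S:2]=[O:1]`. The ring holds six atoms: S2, O1, C5, C9, C3 and C7. C7 carries the methoxymethyl group and is bonded to S2, which also bears an oxygen outside the ring. C5 is a methylene carbon bonded to O1. The double bond C3-C9 stands between these two ends. To reach the products, C7-S2 and C5-O1 break. C3-C9 drops to a single bond, while C7-C3 and C9-C5 each rise to a double bond, and O1-S2 rises to a double bond in sulfur dioxide. As drawn, from left to right, this step is a retro-hetero-Diels-Alder loss of sulfur dioxide from a sultine to a diene.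

Somebody holding only these structures would begin with a forecast. The forecaster reasoned that both breaking bonds were intrinsically weak. It expected the diene conjugation and the departing sulfur dioxide to pay back their cost along the path. The forecaster thought the sultine ring weakly bonded and expected an easy thermal fragmentation. For the reaction energy the forecaster argued that the two lost bonds would be offset by a conjugated diene and a strong sulfur-oxygen double bond. That balance should leave the step downhill in electronic energy.

Now we turn to the calculation. What follows is electronic energy at ωB97M-V/def2-TZVP on geometries from B3LYP-D3(BJ)/def2-SVP in the gas phase wherever nothing else is named, with each barrier counted from the reactant at its lowest located minimum. The exo transition state, whose reacting atoms form a ring of six, stands at a 25.9 kcal/mol barrier in electronic energy above the reactant at its lowest located minimum at ωB97M-V/def2-TZVP//B3LYP-D3(BJ)/def2-SVP in the gas phase. The blind forecast of 25.0 kcal/mol for the barrier in electronic energy above the reactant at its lowest located minimum at ωB97M-V/def2-TZVP//B3LYP-D3(BJ)/def2-SVP in the gas phase lies 0.9 kcal/mol under the calculated value and counts as a hit.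

That is one number for one saddle point, and your question was what else can be quoted for it. So let us walk through the kinds of energy, one at a time. With zero-point energy included, the climb comes out as a 24.1 kcal/mol barrier in electronic energy with zero-point energy above the reactant at its lowest located minimum at ωB97M-V/def2-TZVP//B3LYP-D3(BJ)/def2-SVP in the gas phase. Enthalpy comes next, with a 24.3 kcal/mol barrier in enthalpy above the reactant at its lowest located minimum at ωB97M-V/def2-TZVP//B3LYP-D3(BJ)/def2-SVP in the gas phase.

The free energy of activation is the difference in free energy between the saddle point and the reactant, the quantity that enters a rate constant. The harmonic treatment gives a 23.6 kcal/mol barrier in free energy (harmonic, 1 atm) above the reactant at its lowest located minimum at ωB97M-V/def2-TZVP//B3LYP-D3(BJ)/def2-SVP in the gas phase. Moving to the other standard state, we have a 23.6 kcal/mol barrier in free energy (harmonic, 1 M) above the reactant at its lowest located minimum at ωB97M-V/def2-TZVP//B3LYP-D3(BJ)/def2-SVP in the gas phase. Treating the low modes after Grimme yields a 23.7 kcal/mol barrier in free energy (low modes after Grimme, 1 atm) above the reactant at its lowest located minimum at ωB97M-V/def2-TZVP//B3LYP-D3(BJ)/def2-SVP in the gas phase. That treatment at the other standard state is the last entry, with a 23.7 kcal/mol barrier in free energy (low modes after Grimme, 1 M) above the reactant at its lowest located minimum at ωB97M-V/def2-TZVP//B3LYP-D3(BJ)/def2-SVP in the gas phase.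

It remains to see where the step leads. The path ends with a reaction energy of 2.4 kcal/mol in electronic energy between the minima at the two ends of the path at ωB97M-V/def2-TZVP//B3LYP-D3(BJ)/def2-SVP in the gas phase. The step also carries a reaction energy of 3.9 kcal/mol in electronic energy between the minima at the two ends of the path at B3LYP-D3(BJ)/def2-SVP in the gas phase. The step comes out with a reaction energy of 8.7 kcal/mol in electronic energy between the separate, relaxed molecules of the two sides at ωB97M-V/def2-TZVP//B3LYP-D3(BJ)/def2-SVP in the gas phase. The blind forecast of -6.0 kcal/mol for the reaction energy in electronic energy between the separate, relaxed molecules of the two sides at ωB97M-V/def2-TZVP//B3LYP-D3(BJ)/def2-SVP in the gas phase lies 14.7 kcal/mol under the calculated value.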